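The problem as it is set: take the step `C=[C:2]=[N:5][C:9](C)(N)[N:6](C)C>>C=[C:2](/[N:5]=[C:9](/C)N)[N:6](C)C`. How high is the barrier, and is the transition state early, central or late? On the convention of the answer: barriers are counted from the reactant as the data set optimised it on its own; unless something else is named they are given in electronic energy, in the gas phase, at B3LYP-D3/TZVP. The RGD1 data set reports no path followed from this saddle point at a DFT level; it assigned the saddle point to this reaction with a trained classifier; the energies, at B3LYP-D3/TZVP, are the set's own, and the bond orders and charges are ours, at B3LYP-D3(BJ)/def2-SVP on the set's geometries. The data set lists this step in the opposite direction: the side told here as the reactant is the one that it lists as the product, and the barrier told here is counted from the data set's own energies of the saddle point and of that side.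

I read the structures before anything else. The reactant is `C=[C:2]=[N:5][C:9](C)(N)[N:6](C)C`. C9 carries four groups: a methyl group, a primary amino group, the dimethylamino nitrogen N6, and N5. N5 is doubly bonded to C2, and C2 is doubly bonded to a terminal methylene carbon. The product is `C=[C:2](/[N:5]=[C:9](/C)N)[N:6](C)C`. There the dimethylamino group sits on C2.

Which bonds change? I commit to the list. N6-C9 breaks. N6-C2 forms. C9-N5 rises to a double bond. C2-N5 drops to a single bond. One molecule goes in and one comes out, so this is a shift of the dimethylamino group within the molecule.

What kind of transition state? The reacting atoms are N6, C2, N5 and C9. I count them round: N6 to C2, C2 to N5, N5 to C9, C9 to N6. That is a ring of four atoms.

Now, what would one say from the structures alone? The forecaster pictured the step as an attack of N6 on C2, with N6-C9 expected to give way as C9-N5 tightens. The forecaster reasoned that the primary amino group on C9 would feed its lone pair into the growing double bond, so that C9 could let N6 go without building up much positive charge. It reasoned that the methyl groups on N6 would make it a better donor toward C2. The forecaster thought that the terminal methylene carbon would take up the developing negative character. The forecaster concluded that the barrier should lie below that of an ordinary four-centre shift. For the geometry it expected both changing bonds to be long and close to equal, with the forming one expected to be slightly shorter.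

How high is the climb? The calculation gives a barrier in electronic energy at B3LYP-D3/TZVP in the gas phase (above the reactant as the data set optimised it on its own) that comes to 32.9 kcal/mol. On the barrier: the blind forecast of 24.0 kcal/mol for the barrier in electronic energy at B3LYP-D3/TZVP in the gas phase (above the reactant as the data set optimised it on its own) was 8.9 kcal/mol too low.

Where does the product lie? The calculation gives a -22.3 kcal/mol reaction energy in electronic energy at B3LYP-D3/TZVP in the gas phase (between the molecules of the two sides, each as the data set optimised it on its own). For the way back it gives a reverse barrier of 55.1 kcal/mol in electronic energy at B3LYP-D3/TZVP in the gas phase (above the product as the data set optimised it on its own).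

Next, the geometry of the four-membered ring. For the two bonds to N6 the calculation gives 1.63 Å for N6-C9 and 1.86 Å for N6-C2 at the transition state. The guess that the forming bond would be the shorter of the two did not hold. On the breaking bond: the forecast of 2.05 Å for N6-C9 was 0.42 Å too long. On the forming bond: the forecast of 1.95 Å for N6-C2 was 0.09 Å too long, which counts as a hit.

How far has each bond changed at the saddle point? I need a definition here: by bond order is meant the Wiberg bond order in the IAO basis, by charge the IAO charge, at B3LYP-D3(BJ)/def2-SVP on the data set's geometries. The calculation shows N6-C9 with a bond order of 0.79 at the transition state and N6-C2 with a bond order of 0.48. In shares of the change: N6-C9 stands at 22% of its change in bond order, and N6-C2 stands at 44% of its change in bond order. The two ring bonds that only change order come out as C9-N5 with a bond order of 0.99 and C2-N5 with a bond order of 1.62.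

What remains is the position of the saddle point. As the calculation has it, on average the two forming and breaking bonds stand at 33% of their change in bond order. By that measure the transition state is early.

Answer: a barrier of 32.9 kcal/mol in electronic energy at B3LYP-D3/TZVP in the gas phase (above the reactant as the data set optimised it on its own); an early transition state.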